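The 4-bromophenyl member: `CS[C:1](=[S:5])[O:8][c:7]1ccccc1-c1ccc(Br)cc1>>CS[C:1]([S:5][c:7]1ccccc1-c1ccc(Br)cc1)=[O:8]`. The isopropoxy member: `CS[C:1](=[S:5])[O:8][c:7]1ccccc1OC(C)C>>CS[C:1]([S:5][c:7]1ccccc1OC(C)C)=[O:8]`. The pair shown is made of two reactions of a single class: each time, from left to right as drawn, a 1,3 shift of an aryl group from oxygen to sulfur in O-aryl thiono compounds.

One group differs between the two structures: the 4-bromophenyl member carries a 4-bromophenyl group where the isopropoxy member carries an isopropoxy group.

Now the two ends, told once for both members. The left-hand side is one molecule with a thiocarbonyl carbon, C1. It has S5 as its double-bonded partner, a methylthio group as one single-bonded substituent and O8 as the other. O8 links C1 to a benzene ring at ring carbon C7. The right-hand side is again one molecule, an isomer of the left-hand one. C1 is now a carbonyl carbon with O8 as its double-bonded partner, and S5 links C1 to the ring at C7.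

Bond changes: C7-S5 is the new bond, and C7-O8 is lost. C1-S5 drops to a single bond, and O8-C1 rises to a double bond.

The changed group stands on the ring carbon next to C7, on both sides of each reaction. That puts it ortho to O8 on the left-hand side and ortho to S5 on the right-hand side. It sits beside a reacting atom, on a ring carbon whose own bonds stay as drawn. In the 4-bromophenyl member, it is joined through a carbon of its own ring, with the bromine para to that link. In the isopropoxy member, it is joined through its own oxygen, which bears the isopropyl carbon.

Neither the kind of energy nor the medium changes: each number is an electronic reaction energy in the gas phase; lower means more negative or less positive, and a lower member is named only where the two differ by more than 1.0 kcal/mol; reactants and products keep the structures optimised at B3LYP-D3(BJ)/def2-SVP, at whichever level their energy is computed; one definition serves both members: right-hand side less left-hand side, taken between the reactant and the product, each at its lowest located minimum.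

The 4-bromophenyl member's reaction energy at B3LYP-D3(BJ)/def2-SVP amounts to -12.8 kcal/mol, the isopropoxy member's to -14.0 kcal/mol: the isopropoxy member is lower in reaction energy by 1.2 kcal/mol.

Taken at B3LYP-D3(BJ)/def2-TZVP, the reaction energy is -14.8 kcal/mol in the 4-bromophenyl member's case and -16.5 kcal/mol in the isopropoxy member's: a difference of 1.7 kcal/mol, and the isopropoxy member lies lower.

The difference, the isopropoxy member's reaction energy less the 4-bromophenyl member's, is what a formal exchange would cost or give: the isopropoxy member's reaction forwards together with the 4-bromophenyl member's backwards.

As the level changes, the 4-bromophenyl member's reaction energy shifts by -2.0 kcal/mol, the isopropoxy member's by -2.5 kcal/mol; that takes the difference from -1.2 kcal/mol to -1.7 kcal/mol: a change of 0.5 kcal/mol.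

For 160 counted pairs from 145 reactions of the class, the median sizes are 2.4 kcal/mol for the shift of a reaction energy and 0.1 kcal/mol for the change of a difference; in eight pairs out of ten the change stays at 0.4 kcal/mol or less; 60 pairs can be ranked at B3LYP-D3(BJ)/def2-SVP, and at B3LYP-D3(BJ)/def2-TZVP the ranking is unchanged in 51, reversed in none and lost, as too close, in 9; the pairs counted for the class include this pair.

If a pair is a new one of this class, the difference at B3LYP-D3(BJ)/def2-SVP is kept as the estimate at B3LYP-D3(BJ)/def2-TZVP, with 0.4 kcal/mol either way covering eight cases out of ten; the ranking is kept in 51 of 60 ranked pairs; a difference changes by 0.1 kcal/mol in the median, a reaction energy on its own shifts by 2.4 kcal/mol: at least twice as much; the accuracy of either level is not what these counts test.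

In this pair the difference changes by 0.5 kcal/mol, outside the rule's 0.4 kcal/mol; the ranking is the same both times: the isopropoxy member lies lower at B3LYP-D3(BJ)/def2-SVP and at B3LYP-D3(BJ)/def2-TZVP.

How often such an estimate holds was counted on some computed cases of the class; for further cases it may hold less often.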